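Exam question: for the step `[CH2:5]=[N+:9]=[N-:1].C[C:2](C)=[CH:8]C1CCC1>>C[C:2]1(C)[CH2:5][N:9]=[N:1][C@@H:8]1C1CCC1`, trace the path from the reactant end to the product end, and state where the transition state lies and how high it stands.

The ring of atoms in which the bonds change has five members: C5, N9, N1, C8 and C2. Three of them, C5, N9 and N1, belong to `[CH2:5]=[N+:9]=[N-:1]`. C5 is the methylene end of this molecule, N1 is its terminal nitrogen, and N9 stands between them. N9 is drawn with a formal positive charge and N1 with a formal negative charge. The other two ring atoms, C2 and C8, belong to `C[C:2](C)=[CH:8]C1CCC1`. C2 carries the two methyl groups, while C8 carries a hydrogen and the four-membered ring.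

On the right-hand side stands `C[C:2]1(C)[CH2:5][N:9]=[N:1][C@@H:8]1C1CCC1`. Two bonds form, C5-C2 and N1-C8, and they close the five-membered ring. C5-N9 drops to a single bond, and C2-C8 drops to a single bond. N9 and N1 stay bonded to each other and are drawn neutral in the product. The methyl groups and the four-membered ring appear unchanged on both sides, and C8 is drawn as a stereocentre in the product.

As drawn, from left to right, this step is a 1,3-dipolar cycloaddition of a diazo compound to an alkene.

For all the energies that come, the level is B3LYP-D3(BJ)/def2-SVP in the gas phase, the energies are given in electronic energy and a barrier is counted from the complex of the two partners, unless something else is named. For the bonds, the charges are IAO charges and the bond orders are of Wiberg's kind, in the IAO basis.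

How far apart do C5 and C2, and N1 and C8, stand at the start of the stretch? At 1% of the stretch of the path in which the bonds change, the electronic energy at B3LYP-D3(BJ)/def2-SVP in the gas phase is 11.5 kcal/mol above the complex of the two partners, with C5-C2 at 2.67 Å (bond order 0.05), N1-C8 at 2.61 Å (0.05).

Where does the transition state lie? The transition state is reached at 36% of the stretch of the path in which the bonds change.

How high does it stand? The climb comes out as a 21.2 kcal/mol barrier above the complex of the two partners, in electronic energy at B3LYP-D3(BJ)/def2-SVP in the gas phase. On the same structures the calculation also gives a 23.6 kcal/mol barrier above the complex of the two partners, in electronic energy at ωB97M-V/def2-TZVP//B3LYP-D3(BJ)/def2-SVP in the gas phase.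

How far have the bond changes come at that saddle point? Judged by how far the bond changes have come at the transition state, 33% on average (under 40% early, over 60% late), the transition state is early; the per cent of the stretch says where it lies on the way, which is another measure. In the calculation, the path runs in one stage.

How do C5-C2 and N1-C8 read at a point beyond the transition state? At 76% of the stretch of the path in which the bonds change, the electronic energy at B3LYP-D3(BJ)/def2-SVP in the gas phase is 1.3 kcal/mol below the complex of the two partners, with C5-C2 at 1.74 Å (bond order 0.86), N1-C8 at 1.95 Å (0.73).

From the point at 76% of that stretch the energy has 25.1 kcal/mol yet to fall to the minimum at the product end of the path. The calculation finds a reaction energy that comes to -26.4 kcal/mol between the minima at the two ends of the path, in electronic energy at B3LYP-D3(BJ)/def2-SVP in the gas phase. This step's reaction energy is better taken from ωB97M-V/def2-TZVP, which on the same geometries gives -34.1 kcal/mol.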